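The step reads: `[Rh+2:6]<-1<-2<-3<-4(<-[c-]5([c]1(C)[c]2(C)[c]4([c]53C)C)C)([O:4]C(C)=[O:5])<-[n:1]1c(-c2cnn([cH:3]2)C)c(cnc1N1C[C@H](N(C(=O)C2CC2)CC1)C)C#N>>[Rh+2:6]<-1<-2<-3<-4<-5(<-[O:4]=C(C)[OH:5])(<-[c-]6([c]4([c]3([c]2([c]16C)C)C)C)C)[c:3]1c(-c2[n:1]5c(N3C[C@@H](C)N(C(C4CC4)=O)CC3)ncc2C#N)cnn1C` From the cyclopropane ring at one end, a carbonyl group leads to a nitrogen of the piperazine ring, and a methyl group stands on the ring carbon beside that nitrogen. The opposite piperazine nitrogen is bonded to the pyrimidine carbon beside N1. That pyrimidine ring carries a cyano group, and on the other side of N1 a carbon bears the pyrazole ring, whose C3 lies between the carbon joined to the pyrimidine and the nitrogen with a methyl group. H3 sits on C3, and N1 holds Rh6. What happens here is a carbon-hydrogen cleavage at rhodium in which a bound carboxylate takes the hydrogen. As drawn, Rh6-C3 and H3-O5 form, and C3-H3 breaks. Behind both geometries and energies stands OrbMol v2, a neural network potential. An arrow in the drawing shows a ligand atom that lends electrons to the metal, and neighbouring carbons with arrows are held side-on as one unit. At the start Rh6 bears pentamethylcyclopentadienyl and acetate. At the start C3 is within reach of Rh6, a contact that is not drawn. This is one step of the cycle, from a complex treated as formed. The complex is a singly charged cation, treated without a counterion.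

The forecaster saw the drawing, the kind of step and a note on the starting form, and no number. It judged the complex well prepared: with N1 on the metal, acetate held through O4 alone and C3 already touching, O5 was free to swing toward H3 without opening a chelate, which left mainly the stretching of C3-H3 and the flattening of the twist between the two rings to pay for. It took H3 to be fairly acidic, with C3 beside the methylated pyrazole nitrogen and the cationic metal adding to that, while the cyano group kept the metal electrophilic by trimming the donor strength of N1. Against this it set the amino substituent beside N1 pressing on the methylated ring and the strain of the forming metallacycle, which needed the rings near coplanar, and it settled on a modest barrier. It expected the exchange of a weak side-on contact for a strong metal-carbon bond, with the new acetic acid still held through O4, to outweigh the broken C3-H3 bond and leave the step mildly downhill. At the transition state it pictured the metal-carbon bond nearly formed and H3 roughly midway in transfer.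

OrbMol v2 imitates ωB97M-V/def2-TZVPD, and a small network trained at that level on similar steps corrected its electronic energies. Electronic energies hold no zero-point energy, while a hydrogen moves in this step. Gas-phase electronic energy is meant, counted from the first minimum. The path crosses a 12.6 kcal/mol barrier. The path was followed from a single initial conformer. The barrier counts from the form with one free carboxylate arm, not from the chelate. The guess for the barrier, 9.0 kcal/mol, turned out 3.6 kcal/mol too low. The step ends 7.0 kcal/mol below its start. The guess of -4.0 kcal/mol for the end minus the start came out 3.0 kcal/mol too high.

The bonds at the metal and the moving hydrogen tell the rest. Rh6-C3 passes from 2.66 Å through 2.23 Å at the transition state to 2.00 Å. On Rh6-C3 in the transition structure the forecaster offered 2.21 Å, which is 0.02 Å too short. C3-H3 is 1.08 Å in the first minimum and 1.27 Å at the saddle. The guess for C3-H3 at the saddle point, 1.33 Å, turned out 0.06 Å too long. At the saddle point H3-O5 is 1.34 Å, in the second minimum 0.98 Å. The angle C3-H3-O5 is 171° in the transition structure. Rh6-O4 goes from 2.06 Å in the first minimum to 2.12 Å at the saddle and to 2.19 Å in the second minimum. At the saddle point the angle O4-Rh6-C3 comes to 93°. The angle N1-Rh6-C3 is 77° at the transition state and 78° in the second minimum.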